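Question: follow the rearrangement of `[CH3:6][c:8]1[cH:2][c:4](N)[o:3][n:9]1` into `CN=C=CC(N)=O` along its computed path, and say in which sequence the bonds change, where the top of the path lies and how high it is.

Three bonds carry the reaction. C6-N9 forms. C6-C8 breaks. N9-O3 breaks. With labels on the reacting atoms the equation is `N[c:4]1[o:3][n:9][c:8]([CH3:6])[cH:2]1>>N[C:4](=[O:3])[CH:2]=[C:8]=[N:9][CH3:6]`.

The drawn structures give the starting picture. The reactant `N[c:4]1[o:3][n:9][c:8]([CH3:6])[cH:2]1` is a ring of five atoms, namely O3, N9, C8, C2 and C4. The methyl carbon C6 hangs on C8, and an amino group hangs on C4. In the product `N[C:4](=[O:3])[CH:2]=[C:8]=[N:9][CH3:6]` there is no ring. O3 has become the oxygen of an amide carbonyl on C4, and the chain runs on through C2 and C8 to N9. The methyl carbon C6 now hangs on N9. Its neighbour in the reactant, C8, has only C2 and N9 as partners in the product. So the ring has to open between nitrogen and oxygen, and the methyl group has to move from one ring atom to the adjacent one.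

This leaves three things open. Does the ring opening go along with the methyl shift, or does one come while the other waits? Where in the course of these changes does the transition state lie? How high is the barrier?

Two conventions are needed for what comes next. On the bonds, by bond order is meant the Wiberg bond order in the IAO basis, by charge the IAO charge. On the energies, what follows is electronic energy at B3LYP-D3(BJ)/def2-SVP in the gas phase wherever nothing else is named, with each barrier counted from the minimum at the reactant end of the path.

The place to look at in the molecule is the ring bond between N9 and O3, with the methyl carbon C6 and its two possible partners beside it. The calculation finds that at 25% of the stretch of the path in which the bonds change the electronic energy at B3LYP-D3(BJ)/def2-SVP in the gas phase is 37.0 kcal/mol above the minimum at the reactant end of the path, with C6-N9 at 2.30 Å (bond order 0.07), C6-C8 at 1.54 Å (0.93), N9-O3 at 2.21 Å (0.52).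

What to look at next is the methyl group itself, namely its distance to C8, which it leaves, and to N9, where it arrives, with the separation of nitrogen and oxygen as a check on the opened ring. In the optimised path at 74% of that stretch the energy is 45.6 kcal/mol, with C6-N9 at 1.67 Å (bond order 0.67), C6-C8 at 1.85 Å (0.35), N9-O3 at 3.17 Å (0.02).

Now the question of sequence between the ring opening and the arrival of the methyl group can be put to the whole path. As for these two, along the path N9-O3 changes before C6-N9. For the departure of the methyl carbon from its old partner, along the path C6-C8 lags behind N9-O3.

Where is the top? In the computed path the transition state comes at 55% of the stretch of the path in which the bonds change.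

How high is it? The path's own level yields a barrier of 50.7 kcal/mol in electronic energy above the minimum at the reactant end of the path at B3LYP-D3(BJ)/def2-SVP in the gas phase. A single-point energy on the same geometries yields a barrier of 49.0 kcal/mol in electronic energy above the minimum at the reactant end of the path at ωB97M-V/def2-TZVP//B3LYP-D3(BJ)/def2-SVP in the gas phase.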